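`C[c:6]1[n:9][n:5][cH:4][n:1][n:8]1.COB(OC)[C:11]#[CH:10]`

Read from the drawing, a methyl group sits on ring carbon C6, a hydrogen on C4 across the ring from it, a boron atom with two methoxy groups on alkyne carbon C11, and a hydrogen on alkyne carbon C10, in the reaction `C[c:6]1[n:9][n:5][cH:4][n:1][n:8]1.COB(OC)[C:11]#[CH:10]>>COB(OC)[C:11]1=[CH:10][C@@H:4]2[N:5]=[N:9][C@@:6]1(C)[N:8]=[N:1]2`.

As drawn, from left to right, this step is a Diels-Alder reaction of an azine with an alkyne.

The left side holds two molecules. The azine `C[c:6]1[n:9][n:5][cH:4][n:1][n:8]1` is a six-membered ring of four nitrogen atoms and two carbon atoms, in which the nitrogens stand in two adjacent pairs, N1 with N8 and N5 with N9, and C4 and C6 separate the pairs. The alkyne `[CH:10]#[C:11]B(OC)OC` has its triple bond between C11 and C10, and C10 is its terminal carbon. The right side holds one molecule, `COB(OC)[C:11]1=[CH:10][C@H:4]2[N:1]=[N:8][C@:6]1(C)[N:9]=[N:5]2`, a bicyclic compound with C4 and C6 as its bridgehead carbons, joined by three bridges of two atoms each: C10 and C11, N5 and N9, N1 and N8. Two bonds are new. C6-C11 forms between the ring carbon with the methyl group and the alkyne carbon with the boron atom, and C4-C10 forms between the two carbons that carry hydrogen. As drawn, no bond is lost outright, and the other changes are changes of order. C11-C10 drops from a triple to a double bond. C6-N8, C6-N9, N1-C4 and N5-C4 drop to single bonds. N8-N1 and N9-N5 rise to double bonds.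

Each reaction energy is the difference between the separate, relaxed molecules of the two sides: what the product side has, less what the reactant side has; the level is B3LYP-D3(BJ)/def2-SVP in the gas phase, for geometries and harmonic frequencies too; the class is one in which two molecules become one; free energies are for ideal gases at 298.15 K, each species at 1 atm; the entropy term of a correction is minus that temperature times the change of entropy, so a loss of entropy gives it a plus sign.

For this step the calculation gives a reaction energy of -36.1 kcal/mol in electronic energy and of -17.5 kcal/mol in free energy: its correction is +18.6 kcal/mol.

By itself the entropy term is +16.3 kcal/mol: of two molecules' translation and rotation only one molecule's is left in the product; beside the entropy term stands +2.3 kcal/mol of zero-point energy and thermal enthalpy.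

Over all 30,148 computed steps in which two molecules become one, whatever their class, none larger than 28 non-hydrogen atoms, the corrections have their median at +18.1 kcal/mol; +16.0 kcal/mol to +19.8 kcal/mol holds four in five; without a class to go by, the rule by the count of molecules gives the estimate: the electronic reaction energy plus 18.1 kcal/mol, with a margin of 2.1 kcal/mol. The margin is too narrow for some kinds of joining, though, whose correction is only about 15 kcal/mol.

For the 182 steps counted in this class alone the correction has a median of +17.7 kcal/mol and spans +15.7 kcal/mol to +19.3 kcal/mol in four cases of five; this step's own correction lies inside that range.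

The class's rule gives a further step's reaction energy in free energy as its electronic reaction energy plus 17.7 kcal/mol, and its margin is 2.0 kcal/mol, and at least four in five of the counted corrections lie that near the median; both margins are on the correction between the two kinds of energy, neither on the level's own error.

On this step, by the count of molecules alone, -36.1 kcal/mol plus 18.1 kcal/mol gives -18.0 kcal/mol, which lies 0.5 kcal/mol from the computed -17.5 kcal/mol: inside the count's margin of 2.1 kcal/mol.

By the class's median, -36.1 kcal/mol plus 17.7 kcal/mol, the estimate for this step is -18.4 kcal/mol: a gap of 0.9 kcal/mol to the computed -17.5 kcal/mol, inside the class's margin of 2.0 kcal/mol; of the two the rule by the count of molecules lands nearer.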